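`COC(=O)[c:6]1nc[cH:3][n:8][n:2]1.CO[C:1]#[CH:4]`

Two bonds have to be made, C6-C1 and C3-C4, and two have to be broken, C6-N2 and N8-C3, and you can find all four atom pairs in the reaction as drawn: `COC(=O)[c:6]1nc[cH:3][n:8][n:2]1.CO[C:1]#[CH:4]>>COC(=O)[c:6]1nc[cH:3][cH:4][c:1]1OC.[N:8]#[N:2]`. As drawn, from left to right, this step is a Diels-Alder reaction of a triazine or pyridazine with an alkyne in which dinitrogen leaves in the same kinetic step. From the saddle point the path followed at this level leads down to the aromatic ring and dinitrogen and passes the bicyclic adduct's geometry without stopping at a minimum. What are the two molecules? One is a triazine, a six-membered ring with three nitrogen atoms, of which N2 and N8 are neighbours. The other is an alkyne, with C1 and C4 joined by a triple bond. And what sits at the reacting atoms? In the triazine, C6 carries the methyl ester group and C3 carries a hydrogen. In the alkyne, C1 carries the methoxy group and C4 carries a hydrogen. Which end of the alkyne goes to which ring carbon? C1 bonds to C6, and C4 bonds to C3. The product is a pyridine: its new six-membered ring holds the bonds C6-C1 and C3-C4, with the ester group on C6, the methoxy group on C1, and a hydrogen on each of C3 and C4. N2 and N8 leave as dinitrogen, with a triple bond between them, and the C1-C4 triple bond becomes an aromatic bond of the new ring. In this class two molecules meet at the saddle point; level, geometries and harmonic frequencies: B3LYP-D3(BJ)/def2-SVP, gas phase; both barriers count from the separated molecules. No vibration is ever at rest; what all of them keep at absolute zero is the zero-point energy, and its change enters the barrier. A correction of +0.9 kcal/mol leads from this step's barrier of 14.9 kcal/mol in electronic energy to 15.8 kcal/mol with zero-point energy. +0.8 kcal/mol is the median correction over 296 of the class's steps, and +0.5 kcal/mol to +1.1 kcal/mol holds four in five of them; the step told here lies inside that range. A margin of 0.3 kcal/mol around the electronic barrier plus 0.8 kcal/mol took in at least four in five of these steps: keep it for a further step. This step's own sum, 15.7 kcal/mol, misses the computed 15.8 kcal/mol by 0.1 kcal/mol: inside the margin.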